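`COC[NH2+:5][BH3-:9].FC(F)C[CH:2]=[O:6]`

Student: What happens to the bonds in this reaction, and how high is the barrier?

Tutor: Four bonds have to change as drawn: H5-O6 and H9-C2 form, H5-N5 and B9-H9 break. Here is the whole reaction with its labels: `COC[NH2+:5][BH3-:9].FC(F)C[CH:2]=[O:6]>>COC[NH:5][BH2:9].FC(F)C[CH2:2][OH:6]`. As drawn, from left to right, this step is a transfer of two hydrogens from an amine borane to a carbonyl group.

Let us read the partners one at a time. In `COC[NH2+:5][BH3-:9]` nitrogen N5 and boron B9 are bonded to each other; N5 carries the formal plus charge and B9 the formal minus charge. H5 is bonded to N5, H9 is bonded to B9, and N5 also bears a methoxymethyl group. In `FC(F)C[CH:2]=[O:6]` C2 is doubly bonded to O6, and C2 is joined through a methylene carbon to a carbon with two fluorines.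

Now the product side. In `FC(F)C[CH2:2][OH:6]` the former H9 is bonded to C2 and the former H5 to O6, so C2-O6 drops to a single bond. In `COC[NH:5][BH2:9]` N5 is still bonded to B9, and each of these two atoms has lost one hydrogen. Both hydrogens therefore end up on the carbonyl group: H5 travels from nitrogen to oxygen, H9 from boron to carbon. That leaves four heavy atoms, N5, B9, C2 and O6, and two hydrogens to keep in view.

First, how the numbers are counted. Unless something else is named, barriers are counted from the complex of the two partners and given in electronic energy, in the gas phase, at B3LYP-D3(BJ)/def2-SVP. Bond orders are Wiberg bond orders in the IAO basis.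

Start with H5 and H9 and the four bonds they are part of: once 24% of the stretch of the path in which the bonds change lies behind, the electronic energy at B3LYP-D3(BJ)/def2-SVP in the gas phase has come to 7.4 kcal/mol above the complex of the two partners; H5-O6 measures 1.62 Å (bond order 0.12), H9-C2 measures 1.78 Å (0.14), H5-N5 measures 1.05 Å (0.76), B9-H9 measures 1.25 Å (0.80).

Where does the transition state lie? 44% of the stretch of the path in which the bonds change lies before the transition state. At that saddle point the calculation finds an 8.9 kcal/mol barrier above the complex of the two partners, in electronic energy at B3LYP-D3(BJ)/def2-SVP in the gas phase. Beside it stands a 12.0 kcal/mol barrier above the complex of the two partners, in electronic energy at ωB97M-V/def2-TZVP//B3LYP-D3(BJ)/def2-SVP in the gas phase.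

How far have the bond changes come at that saddle point? Judged by how far the bond changes have come at the transition state, 33% on average (under 40% early, over 60% late), the transition state is early; the per cent of the stretch says where it lies on the way, which is another measure.

And H9, which leaves B9 and arrives at C2: how do B9-H9 and H9-C2 stand against each other at the transition state? At the transition state, B9-H9 and H9-C2 are about equally far along.

H5 leaves N5 and arrives at O6: do H5-N5 and H5-O6 change together or one after the other? Along the path H5-O6 and H5-N5 change together. The path has a single stage.

Back to the same four bonds, H5-O6, H9-C2, H5-N5 and B9-H9: once 50% of the stretch of the path in which the bonds change lies behind, the electronic energy at B3LYP-D3(BJ)/def2-SVP in the gas phase has come to 7.6 kcal/mol above the complex of the two partners; H5-O6 measures 1.28 Å (bond order 0.38), H9-C2 measures 1.30 Å (0.53), H5-N5 measures 1.22 Å (0.50), B9-H9 measures 1.44 Å (0.41).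

At 50% of that stretch the path is not yet at its end: the energy there lies 28.2 kcal/mol above the minimum at the product end of the path. For the whole step the calculation gives a reaction energy of -20.6 kcal/mol between the minima at the two ends of the path, in electronic energy at B3LYP-D3(BJ)/def2-SVP in the gas phase.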